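Two bonds have to be made in `[CH2:4]=[S+:7][O-:9].C[C:1](C)=[CH:6]C(F)F>>C[C:1]1(C)[O:9][S:7][CH2:4][C@@H:6]1C(F)F`: C4-C6 and O9-C1. As drawn, from left to right, this step is a 1,3-dipolar cycloaddition of a sulfine (a thiocarbonyl oxide) to an alkene. The sulfine `[CH2:4]=[S+:7][O-:9]` is a chain of three atoms: C4 is a methylene end, doubly bonded to S7, and S7 carries a formal positive charge and a single bond to O9, which carries a formal negative charge. The alkene `C[C:1](C)=[CH:6]C(F)F` has its double bond between C1 and C6. C1 bears two methyl groups, while C6 bears one hydrogen and the difluoromethyl group. The product `C[C:1]1(C)[O:9][S:7][CH2:4][C@@H:6]1C(F)F` is a neutral five-membered ring, running through C1, O9, S7, C4 and C6, with the oxygen and the sulfur as neighbours. C6 is drawn as a stereocentre in it. What is gone from the drawing is the two double bonds: C4-S7 drops to a single bond, and C6-C1 drops to a single bond. The new C4-C6 bond joins the methylene end to the carbon that bears the difluoromethyl group. The new O9-C1 bond joins the oxygen to the carbon that bears the two methyl groups. Reaction energies are differences between the separate, relaxed molecules of the two sides; all energies are electronic energies in the gas phase; the geometries come from B3LYP-D3(BJ)/def2-SVP and stay the same at both levels. This step's reaction energy reads -40.6 kcal/mol at B3LYP/def2-SVP and -48.8 kcal/mol at B3LYP-D3(BJ)/def2-SVP; the shift is -8.2 kcal/mol. Among the 512 steps counted for this class, the shift has its median at -9.6 kcal/mol; -11.6 kcal/mol to -7.4 kcal/mol holds eight of ten; this step is among those counted and lies inside that span. Given a further step of the class, the reaction energy at B3LYP-D3(BJ)/def2-SVP is estimated as the one at B3LYP/def2-SVP less 9.6 kcal/mol, with a margin of 2.2 kcal/mol (how far that span reaches from its median); such a margin covers the move from one level to the other and says nothing of the error left at the second. Applied to this step, the rule turns -40.6 kcal/mol into -50.2 kcal/mol (less 9.6 kcal/mol); the value computed at B3LYP-D3(BJ)/def2-SVP is -48.8 kcal/mol, a gap of 1.4 kcal/mol, inside the margin. Oxidised sulfur needs a larger basis than def2-SVP. On the same geometries the more reliable ωB97M-V/def2-TZVP gives this step a reaction energy of -39.1 kcal/mol.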